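Start with the groups around the reacting atoms in `COC(=O)C[S:4][O:6][CH2:7][C:1]#[C:2]C(C)(C)C>>COC(=O)C[S@@:4](=[O:6])[C:2](C(C)(C)C)=[C:1]=[CH2:7]`. What sits at the sulfur? S4 carries a methylene group that leads on to a methyl ester, and it has a single bond to O6. O6 is joined to the methylene carbon C7, and C7 is joined to C1, one end of the alkyne. The other alkyne carbon, C2, bears a tert-butyl group. As drawn, from left to right, this step is a [2,3]-sigmatropic rearrangement of a propargylic sulfenate to an allenyl sulfoxide. Which bonds change, then? C7-O6 breaks and C2-S4 forms. C1-C7 rises to a double bond, and O6-S4 rises to a double bond as well. C2-C1, triple in the reactant, is a double bond in the product. And what do you have at the end? C1 is now the central carbon of an allene, C7 is its terminal methylene, and C2 bears the sulfoxide sulfur beside the tert-butyl group. At the saddle point, the reacting atoms form a ring of five atoms. Barriers from the reactant at its lowest located minimum, in electronic energy, in the gas phase, on geometries optimised at B3LYP-D3(BJ)/def2-SVP. This step's barrier reads 21.6 kcal/mol at B3LYP-D3(BJ)/def2-SVP and 16.1 kcal/mol at B3LYP-D3(BJ)/def2-TZVP, a move by -5.5 kcal/mol. For that change the class's median is -5.2 kcal/mol over 72 steps computed alike; eight of ten lie between -5.9 kcal/mol and -4.3 kcal/mol; this step lies inside that span. An estimate for a next step of the class computed alike: its barrier at B3LYP-D3(BJ)/def2-SVP and the class's median on top, 0.9 kcal/mol either way, for the barrier at B3LYP-D3(BJ)/def2-TZVP; eight of ten or more of the counted steps bear that out. Left as it stands, this step's 21.6 kcal/mol at B3LYP-D3(BJ)/def2-SVP lies 5.5 kcal/mol from its barrier at B3LYP-D3(BJ)/def2-TZVP; adding the median gives 16.4 kcal/mol and leaves 0.3 kcal/mol: within the allowance. This step is one of the 72 steps counted.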